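The question is how high the barrier of the step `FC(F)(F)/[CH:6]=[CH:1]/[CH:3]=[CH2:9].O=C1C=C(F)C(=O)[CH:2]=[CH:5]1>>O=C1C=C(F)C(=O)[C@H:2]2[CH2:9][CH:3]=[CH:1][C@@H:6](C(F)(F)F)[C@@H:5]12` stands and what its transition state looks like.

The forecaster could see the two structures and the bonds that change; it could see no number of the calculation. The step drawn here, read from left to right, is a Diels-Alder reaction. Partner A is `[CH2:9]=[CH:3]/[CH:1]=[CH:6]/C(F)(F)F`, which bears C1, C3, C6 and C9, and partner B is `O=C1[CH:5]=[CH:2]C(=O)C(F)=C1`, which bears C2 and C5. Partner A is an open chain of four carbons, with C9 and C6 at its ends, C3 and C1 inside, and the trifluoromethyl group on C6. Partner B is a six-membered ring with two carbonyl groups opposite each other. C2 and C5 form its unsubstituted double bond, and a fluorine stands on the ring's other double bond, which takes no part in the change. Two new bonds form, C9-C2 and C6-C5. C9-C3, C1-C6 and C2-C5 each drop to a single bond, and C3-C1 rises to a double bond. The product therefore holds a second six-membered ring, fused to the first at C2 and C5.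

The forecaster reasoned that the two carbonyl groups and the fluorine would pull electron density out of the reacting double bond of partner B. It reasoned that the trifluoromethyl group would make partner A less nucleophilic. The barrier should then lie below that of an unactivated pair and above that of a pair with a donor on partner A. The forecaster reasoned that the substituted end C6 would bond less readily than the unsubstituted end C9. It expected C6-C5 to be the longer of the two at the transition state and C9-C2 the shorter. The forecaster reasoned that trading two pi bonds for two sigma bonds would release energy. It expected an early transition state for that reason, with the new bonds still far from their final lengths.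

Now the calculation. Its transition state is endo: the rest of the ring that holds C2 and C5 points towards C3 and C1. The optimised saddle point has a C9-C2 distance of 2.22 Å at the transition state. The forecast of 2.20 Å for C9-C2 turned out 0.02 Å too short, which counts as a hit. The other forming bond comes in with a C6-C5 distance of 2.26 Å. The forecast of 2.40 Å for C6-C5 turned out 0.14 Å too long, which counts as a hit. Next to each other, C9-C2 at the transition state, 2.22 Å, is shorter than C6-C5, 2.26 Å. The product end of the path, for comparison, has a C9-C2 distance of 1.53 Å at the product end of the path and a C6-C5 distance of 1.55 Å.

How far have the bonds come at the saddle point? The charges are IAO charges and the bond orders are of Wiberg's kind, in the IAO basis, at B3LYP-D3(BJ)/def2-SVP. The forming bonds carry a bond order of 0.35 for C9-C2 at the transition state and a bond order of 0.34 for C6-C5. Within partner A the calculation shows a bond order of 1.39 for C3-C1, a bond order of 1.48 for C9-C3 and a bond order of 1.45 for C1-C6. Within partner B the ring bond stands at a bond order of 1.41 for C2-C5. On average the two forming bonds stand at 35% of their change in bond order. The two forming bonds give a synchronicity of 1.00 at the transition state. The blind forecast that the transition state would be early holds: the transition state is early. As for the charge, partner A has given up 0.13 e of charge at the transition state, and partner B has taken up 0.13 e of charge at the transition state.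

What remains is the energy. What follows is enthalpy at ωB97M-V/def2-TZVP on geometries from B3LYP-D3(BJ)/def2-SVP in the gas phase, with each barrier counted from the separated molecules, wherever nothing else is named. For the whole step the calculation gives a reaction energy of -38.6 kcal/mol in enthalpy between the separate, relaxed molecules of the two sides at ωB97M-V/def2-TZVP//B3LYP-D3(BJ)/def2-SVP in the gas phase. Turning to the cost of reaching the saddle point, the electronic distortion energy of partner B at B3LYP-D3(BJ)/def2-SVP in the gas phase, 10.3 kcal/mol, is smaller than that of partner A, 21.3 kcal/mol. The 21.3 kcal/mol of electronic energy to distort partner A, the 10.3 kcal/mol of electronic energy to distort partner B and the electronic interaction energy of -23.3 kcal/mol between them add up to the barrier of 8.3 kcal/mol in electronic energy above the separated molecules at B3LYP-D3(BJ)/def2-SVP in the gas phase. At B3LYP-D3(BJ)/def2-SVP, in electronic energy, a conductor-like polarizable continuum model of acetonitrile in place of the gas phase lowers the barrier, counted from the separated molecules, by 1.9 kcal/mol. At B3LYP-D3(BJ)/def2-SVP, in electronic energy, a conductor-like polarizable continuum model of toluene in place of the gas phase moves the barrier, counted from the separated molecules, by 0.9 kcal/mol: the two values count as about the same. Back in the calculation's home medium, the barrier in enthalpy above the separated molecules in the gas phase, always with the saddle point and the minima on both sides as optimised at B3LYP-D3(BJ)/def2-SVP, comes to 9.2 kcal/mol at B3LYP-D3(BJ)/def2-SVP, 15.0 kcal/mol at B3LYP-D3(BJ)/def2-TZVP, 11.4 kcal/mol at M06-2X/6-31G(d), 13.2 kcal/mol at ωB97X-D/def2-SVP and 16.8 kcal/mol at ωB97M-V/def2-TZVP. The blind forecast of 17.0 kcal/mol for the barrier in enthalpy above the separated molecules at ωB97M-V/def2-TZVP//B3LYP-D3(BJ)/def2-SVP in the gas phase turned out 0.2 kcal/mol too high, which counts as a hit.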